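Two new bonds have to be made in `[CH:9]#[N+:5][O-:8].N#CCOC(=O)[CH:7]=[CH2:6]>>N#CCOC(=O)[C@@H:7]1[O:8][N:5]=[CH:9][CH2:6]1`: C9-C6 and O8-C7. Nothing has to break outright, yet two multiple bonds have to give way: C9-N5 drops from a triple to a double bond, and C6-C7 drops to a single bond. N5-O8 is drawn as a single bond on both sides of the arrow, and the formal charges on N5 and O8 are gone in the product.

Now the partners. On one side stands the nitrile oxide `[CH:9]#[N+:5][O-:8]`, a chain of three heavy atoms: C9 carries one hydrogen and a triple bond to N5, N5 bears the formal plus and O8 the formal minus. On the other side stands the acrylate `[CH2:6]=[CH:7]C(=O)OCC#N`, a cyanomethyl ester in which the terminal methylene C6 is double-bonded to C7, and C7 holds the ester carbonyl. The cyanomethyl end carries no labelled atom, and none of its bonds changes.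

The labels settle the orientation: carbon C9 joins the unsubstituted end C6, and oxygen O8 joins C7, the carbon with the ester group. The product `N#CCOC(=O)[C@H:7]1[CH2:6][CH:9]=[N:5][O:8]1` is a five-membered ring running C7, O8, N5, C9, C6 and back to C7. The ester group stays on C7, right next to the ring oxygen, and C7 is a stereocentre in the product. C6 ends up as a ring methylene between C7 and C9, and C9 keeps its hydrogen and its double bond to N5.

All of these changes belong to the same step, and that step passes through one saddle point. At the saddle point the reacting atoms form a ring of five atoms, and the ester carbonyl is s-cis to the reacting C6-C7 double bond. How high does that saddle point stand above the two partners?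

Energies are electronic, at B3LYP-D3(BJ)/def2-SVP; the barrier is counted from the complex of the two partners; each number in a solvent rests on single points at the gas-phase geometries and is set against the gas phase; 0.5 kcal/mol or less counts as about the same. The calculation gives a barrier of 13.1 kcal/mol in the gas phase. C9 and O8 are the two ends of the nitrile oxide, and C6 and C7 are the two ends of the alkene. With the conductor-like model, acetonitrile lowers the barrier by 1.5 kcal/mol; toluene lowers it by 0.7 kcal/mol. With SMD, acetonitrile lowers the barrier by 2.2 kcal/mol; toluene lowers it by 1.2 kcal/mol. For acetonitrile SMD leaves the barrier 0.7 kcal/mol below the conductor-like model's, the larger of the two gaps between the models. The ester group and the cyano group are carried through the step unchanged as drawn. Charges are IAO charges. The labelled atoms are C9, N5 and O8 of the nitrile oxide and C6 and C7 of the alkene: at them C9-C6 and O8-C7 form, C9-N5 drops to a double bond, C6-C7 drops to a single bond, and N5-O8 stands as a single bond in both drawings. Signs aside, the labelled atoms bear 0.20 e less charge at the transition state than at the reactant end of the path. Of every 100 steps computed alike whose labelled atoms bear over 0.10 e less charge, signs aside, at the transition state, acetonitrile in the conductor-like model lowers the barrier in 31, leaves it about the same in 36 and raises it in 33: this step is one of the 31 with the lower barrier; in SMD acetonitrile lowers this step's barrier.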